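Let us begin at the board with what sits where. In the six-membered ring of `O=c1o[cH:4][cH:8][cH:6][cH:2]1`, C4 is bonded to the ring oxygen and C2 to the carbonyl carbon, with C8 and C6 between them. In `c1cc([CH:1]=[CH2:3])ccn1`, C1 carries the pyridine ring and C3 is a bare methylene end. We write the whole step out: `O=c1o[cH:4][cH:8][cH:6][cH:2]1.c1cc([CH:1]=[CH2:3])ccn1>>O=C1O[C@H:4]2[CH:8]=[CH:6][C@@H:2]1[C@H:1](c1ccncc1)[CH2:3]2`. The step drawn here, read from left to right, is a Diels-Alder reaction of a 2-pyrone with an alkene. Two bonds form, C2-C1 and C4-C3. C6-C8 rises to a double bond while C1-C3, C2-C6 and C4-C8 drop to single bonds, and C2 and C4 stay linked through the ring oxygen and the carbonyl carbon, which now make up a bridge.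

What would we look for from these drawings alone? The forecaster mistakenly reasoned that C4 would be the donor end of the ring and that C2 would be electron-poor, whereas in this pyrone C2 is the donor end and C4 the electron-poor one. It expected the pyridine ring to turn the vinyl group into an acceptor. The largest empty-orbital coefficient should then lie on C3. On that mistaken view of the pyrone, the best orbital match would be C4 with C3, and C4-C3 should change earlier along the path while C2-C1 should lag. The forecaster argued that neither partner would be polarized strongly enough to stabilize separated charge, so the path should run in one stage. It expected a central transition state, with one forming bond partly made and the other still open. It reasoned that the ring would have to give up its delocalization and that the alkene would be only mildly activated. The barrier should be set by those two costs.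

Now we walk the path, and we need two conventions for that. Unless something else is named, an energy here is an electronic energy at B3LYP-D3(BJ)/def2-SVP in the gas phase, and a barrier is counted from the complex of the two partners. By bond order is meant the Wiberg bond order in the IAO basis, by charge the IAO charge.

Let us keep our eyes on C2-C1 and C4-C3. 2% into the stretch of the path in which the bonds change, the electronic energy at B3LYP-D3(BJ)/def2-SVP in the gas phase stands at 8.5 kcal/mol above the complex of the two partners; C2-C1 is 2.78 Å long (bond order 0.04), C4-C3 is 2.54 Å long (0.07).

Where does the transition state lie? The transition state comes at 43% of the stretch of the path in which the bonds change. The blind forecast that the transition state would be central does not hold: judged by how far the bond changes have come, the transition state is early.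

How high is the climb? The calculation gives a barrier of 23.8 kcal/mol in electronic energy above the complex of the two partners at ωB97M-V/def2-TZVP//B3LYP-D3(BJ)/def2-SVP in the gas phase. Beside it stands a barrier of 20.9 kcal/mol in electronic energy above the complex of the two partners at B3LYP-D3(BJ)/def2-SVP in the gas phase. The blind forecast of 24.0 kcal/mol for the barrier in electronic energy above the complex of the two partners at B3LYP-D3(BJ)/def2-SVP in the gas phase lies 3.1 kcal/mol over the calculated value.

Do the two new bonds change together or one after the other? The blind forecast that C4-C3 would change before C2-C1 along the path holds: along the path C2-C1 lags behind C4-C3. C4-C3 reaches half of its change at 43% of the stretch of the path in which the bonds change, and C2-C1 reaches half of its change at 60% of that stretch.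

Does the path pause anywhere on the way? The blind forecast that the path would run in one stage holds: the path has a single stage.

We return to C2-C1 and C4-C3 once more. 99% into the stretch of the path in which the bonds change, the electronic energy at B3LYP-D3(BJ)/def2-SVP in the gas phase stands at 8.8 kcal/mol below the complex of the two partners; C2-C1 is 1.76 Å long (bond order 0.84), C4-C3 is 1.56 Å long (0.96).

At 99% of that stretch the path is not yet at its end: the energy there lies 7.3 kcal/mol above the minimum at the product end of the path. For the whole step we have a -16.1 kcal/mol reaction energy in electronic energy between the minima at the two ends of the path at B3LYP-D3(BJ)/def2-SVP in the gas phase. With the geometries unchanged, a better level, ωB97M-V/def2-TZVP, gives this step a reaction energy of -23.1 kcal/mol.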